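I start with what the forecaster could see. It had the two structures, the list of bonds that change, the level and the medium. It had no number of the calculation.

Let me read the structures myself. The reactant is `C[C:5]1=[N:7][CH:2]2[N:4]=[CH:8][C:9]12O`. Two four-membered rings share one edge. That edge is C9-C2. C9 carries the hydroxyl group. C2 carries a hydrogen and sits between N7 and N4. C5 carries the methyl group. The product is `C[c:5]1[n:7][cH:2][n:4][cH:8][c:9]1O`, a single six-membered ring with the same atoms around its rim. One bond has to go for that: C9-C2 breaks. Nothing new forms.

Now the forecast. The forecaster reasoned that the ring atoms could not turn in the sense that orbital symmetry allows, so the opening should go the formally forbidden way. It thought that this would keep the barrier above what the driving force alone would suggest. The forecaster argued that the nitrogen lone pairs next to C2 should stabilise developing radical or cationic character there. It reasoned that the oxygen lone pair on the hydroxyl group should do the same for C9. The methyl group was expected to matter little. The forecaster concluded that the barrier should lie somewhat below that of an unsubstituted carbocyclic analogue. The forecaster assumed a very exothermic step, so it expected a transition state that looks like the reactant. The central bond should then be stretched only moderately at the saddle point, and the forecaster pictured the rings as just beginning to flatten. It guessed an early transition state.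

On to the calculation. I take geometry before energy. As for the course of the opening, the path runs in one stage. The optimised structures show C9-C2 measuring 1.56 Å at the reactant end of the path and C9-C2 measuring 1.86 Å at the transition state. On that stretch, the forecast of 2.05 Å for C9-C2 came out 0.19 Å too long.

Next I want the energy, and I fix the convention: the level is ωB97M-V/def2-TZVP//B3LYP-D3(BJ)/def2-SVP in the gas phase and the energies are given in electronic energy, unless something else is named; a barrier is counted from the minimum at the reactant end of the path. I go through the functionals one by one. The geometry level itself gives an 11.6 kcal/mol barrier in electronic energy above the minimum at the reactant end of the path at B3LYP-D3(BJ)/def2-SVP in the gas phase. A second functional gives a 13.0 kcal/mol barrier in electronic energy above the minimum at the reactant end of the path at M06-2X/def2-TZVP//B3LYP-D3(BJ)/def2-SVP in the gas phase. The third climb comes out as a 14.5 kcal/mol barrier in electronic energy above the minimum at the reactant end of the path at ωB97M-V/def2-TZVP//B3LYP-D3(BJ)/def2-SVP in the gas phase. The blind forecast of 22.0 kcal/mol for the barrier in electronic energy above the minimum at the reactant end of the path at ωB97M-V/def2-TZVP//B3LYP-D3(BJ)/def2-SVP in the gas phase came out 7.5 kcal/mol too high. The opening ends with a reaction energy in electronic energy between the minima at the two ends of the path at ωB97M-V/def2-TZVP//B3LYP-D3(BJ)/def2-SVP in the gas phase that comes to -70.4 kcal/mol.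

What remains is where the saddle point stands along the path. For that I need bond orders, and a word on their meaning: charges are IAO charges and bond orders are Wiberg bond orders in the IAO basis, at B3LYP-D3(BJ)/def2-SVP. The calculation finds C9-C2 with a bond order of 0.54 at the transition state. Counted as progress, C9-C2 stands at 46% of its change in bond order. Around the rim I read C5-N7 with a bond order of 1.70 and C8-N4 with a bond order of 1.72. The position of the saddle point: the blind forecast that the transition state would be early does not hold: the transition state is central.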